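Start with what you can read off the drawing: `COC(C[C:9]#[CH:2])OC.C[S:6][OH:1]>>COC(C[C:9](=[CH2:2])[S@:6](C)=[O:1])OC`. On the left, C2 is the terminal carbon of a triple bond and still carries its own hydrogen. C9, its neighbour across that triple bond, carries a methylene group, and behind that stands a carbon with two methoxy groups. In the other molecule, S6 carries a methyl group and O1, and O1 carries H1. On the right, S6 stands on C9 and the former H1 stands on C2. Partner A is `[CH:2]#[C:9]CC(OC)OC`, which bears C2 and C9, and partner B is `C[S:6][OH:1]`, which bears O1, H1 and S6. The step drawn here, read from left to right, is a syn addition of a sulfenic acid to an alkyne over five centres, giving the vinyl sulfoxide.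

So what has to happen? C2-H1 and C9-S6 form, and O1-H1 breaks. That leaves you three questions. How far has each of these bonds come at the saddle point? Does H1 leave O1 in the same motion that brings it to C2? And which partner gives up electrons?

Take the geometry now. The optimised saddle point has C2-H1 at 1.46 Å and C9-S6 at 2.38 Å and O1-H1 at 1.16 Å at the transition state. For scale, go back to the reactant end, where H1 sits on O1 with an O1-H1 distance of 0.98 Å at the reactant end of the path. Then look across to the finished bonds, with a C2-H1 distance of 1.10 Å at the product end of the path, and a C9-S6 distance of 1.84 Å.

You also need a measure of progress, and here by bond order is meant the Wiberg bond order in the IAO basis, by charge the IAO charge, at B3LYP-D3(BJ)/def2-SVP. On average the three forming and breaking bonds stand at 40% of their change in bond order at the transition state, and the saddle point is early.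

What about the motion of H1? Along the path the bonds change in one stage, and along the path O1-H1 and C2-H1 change together.

Now the electrons. Do the frontier orbitals pick a direction for you? The gap from the HOMO of partner A to the LUMO of partner B at B3LYP-D3(BJ)/def2-SVP, 7.2 eV, and the gap from the HOMO of partner B to the LUMO of partner A at B3LYP-D3(BJ)/def2-SVP, 7.2 eV, are about the same. Then look at the charge itself: partner B has given up 0.15 e of charge at the transition state. You can see this on sulfur, where S6 starts with a charge of 0.33 e on S6 at the reactant end of the path and arrives at a charge of 0.61 e on S6 at the transition state.

Only now ask how high the climb is. For the energies, here the level is B3LYP-D3(BJ)/def2-TZVP//B3LYP-D3(BJ)/def2-SVP in the gas phase, energies are told in electronic energy and a barrier is measured from the complex of the two partners, save where something else is named. The calculation gives a barrier that comes to 16.2 kcal/mol in electronic energy above the complex of the two partners at B3LYP-D3(BJ)/def2-TZVP//B3LYP-D3(BJ)/def2-SVP in the gas phase.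

And where does the step end? Its balance is a reaction energy that comes to -25.0 kcal/mol in electronic energy between the minima at the two ends of the path at B3LYP-D3(BJ)/def2-TZVP//B3LYP-D3(BJ)/def2-SVP in the gas phase.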